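Take the step as drawn: `C[c:1]1nc[cH:9][n:8][n:3]1.Fc1ccccc1C[C:2]#[CH:4]>>C[c:1]1nc[cH:9][cH:4][c:2]1Cc1ccccc1F.[N:8]#[N:3]`. The six-membered ring of the first partner carries three nitrogens. C1 bears the methyl group and stands between N3 and a further ring nitrogen. C9 bears a hydrogen and is bonded to N8, and N8 is bonded to N3. In the second partner, C2 bears the methylene group that leads to the fluorophenyl ring, while C4 is the terminal alkyne carbon and bears a hydrogen.

Reading across the arrow, C1-C2 and C9-C4 form, while C1-N3 and N8-C9 break. N3 and N8 leave the ring as `N#N`. What kind of step is this, and does the path stop anywhere between the two ends?

As drawn, from left to right, this step is a Diels-Alder reaction of a triazine or pyridazine with an alkyne in which dinitrogen leaves in the same kinetic step.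

From the saddle point the path followed at this level leads down to the aromatic ring and dinitrogen and passes the bicyclic adduct's geometry without stopping at a minimum.

How high is the saddle point, then, and how does that height depend on the kind of energy quoted? To begin, unless the sentence names something else, read every energy as electronic energy at ωB97M-V/def2-TZVP on geometries from B3LYP-D3(BJ)/def2-SVP in the gas phase and every barrier as measured from the complex of the two partners. The calculation gives a 31.4 kcal/mol barrier at ωB97M-V/def2-TZVP//B3LYP-D3(BJ)/def2-SVP in the gas phase, in electronic energy, above the complex of the two partners.

Zero-point energy is the vibrational energy that a molecule keeps even in its lowest vibrational state. Including this term yields a 31.6 kcal/mol barrier at ωB97M-V/def2-TZVP//B3LYP-D3(BJ)/def2-SVP in the gas phase, in electronic energy with zero-point energy, above the complex of the two partners. At the geometry level, the barrier, counted from the complex of the two partners, moves by 0.2 kcal/mol when electronic energy with zero-point energy takes the place of electronic energy at B3LYP-D3(BJ)/def2-SVP in the gas phase: the two values count as about the same.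

What does enthalpy make of the same saddle point? Here the step has a 30.4 kcal/mol barrier at ωB97M-V/def2-TZVP//B3LYP-D3(BJ)/def2-SVP in the gas phase, in enthalpy, above the complex of the two partners.

And free energy? The saddle point now stands at a 33.8 kcal/mol barrier at ωB97M-V/def2-TZVP//B3LYP-D3(BJ)/def2-SVP in the gas phase, in free energy (harmonic, 1 atm), above the complex of the two partners.

How do the low modes enter? Their separate treatment yields a 33.0 kcal/mol barrier at ωB97M-V/def2-TZVP//B3LYP-D3(BJ)/def2-SVP in the gas phase, in free energy (low modes after Grimme, 1 atm), above the complex of the two partners.

Which standard state is meant? Changing it in the harmonic treatment yields a 33.8 kcal/mol barrier at ωB97M-V/def2-TZVP//B3LYP-D3(BJ)/def2-SVP in the gas phase, in free energy (harmonic, 1 M), above the complex of the two partners. Changing it in the low-mode treatment yields a 33.0 kcal/mol barrier at ωB97M-V/def2-TZVP//B3LYP-D3(BJ)/def2-SVP in the gas phase, in free energy (low modes after Grimme, 1 M), above the complex of the two partners.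

Where does the step lead? The path has a reaction energy of -94.0 kcal/mol at ωB97M-V/def2-TZVP//B3LYP-D3(BJ)/def2-SVP in the gas phase, in electronic energy, between the minima at the two ends of the path. The geometry level has a reaction energy of -91.1 kcal/mol at B3LYP-D3(BJ)/def2-SVP in the gas phase, in electronic energy, between the minima at the two ends of the path.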